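Start with the groups on the reacting atoms, and keep the drawing in front of you: `O=[C:8]=[CH:9]F.C1CO[CH:3]=[CH:7]C1>>O=[C:8]1[C@H:9](F)[C@@H:3]2OCCC[C@H:7]12`. As drawn, from left to right, this step is a [2+2] cycloaddition of a ketene with an alkene to a cyclobutanone. What sits on the ketene `O=[C:8]=[CH:9]F`? Its two carbons are C8 and C9. C8 is the central carbon: it carries the oxygen through a double bond, has a second double bond to C9, and bears no hydrogen. C9 carries one fluorine and one hydrogen. And the alkene `C1CO[CH:3]=[CH:7]C1`? It is a six-membered ring with one oxygen and three methylene groups, and its double bond joins C3 to C7. C3 bears one hydrogen and is bonded directly to the ring oxygen. C7 bears one hydrogen and is bonded to a methylene group of the ring. One end of the double bond therefore has oxygen as its ring neighbour, and the other end has carbon. Which bonds change? Two bonds form: C9-C3 and C8-C7. You can read the pairing off the labels: the fluorine-bearing carbon of the ketene bonds to the oxygen-bearing carbon of the alkene, and the central carbon of the ketene bonds to C7. C9-C8 drops to a single bond, and C7-C3 drops to a single bond. The oxygen on C8 keeps its double bond. What is new in the product? A four-membered ring of C8, C9, C3 and C7, fused to the six-membered ring along C7-C3, with C8 as its ketone carbon, fluorine and hydrogen on C9, and a configuration drawn at C9, C3 and C7. Gas phase, electronic energies, barriers from the complex of the two partners; the geometries come from B3LYP-D3(BJ)/def2-SVP. Counted from the separated molecules this step's barrier at B3LYP-D3(BJ)/def2-SVP is negative, -1.1 kcal/mol: the two first bind to a complex 5.9 kcal/mol below them, and the saddle point still lies below where they started; so the barriers here count from that complex. Keep basis-set superposition in mind: with a double-zeta basis, partners that sit close use each other's basis functions, so the complex and the saddle point both come out a few kcal/mol too low relative to the separated molecules. 4.8 kcal/mol at B3LYP-D3(BJ)/def2-SVP, 7.6 kcal/mol at ωB97M-V/def2-TZVP: this step's barrier moves by +2.8 kcal/mol between the two. The class's own record, 94 steps computed alike: a median move of +3.8 kcal/mol, eight of ten from +2.8 kcal/mol to +5.1 kcal/mol: this step lies at the lower edge of that span. What to allow for on a next step of this class computed alike: 1.3 kcal/mol around the barrier at B3LYP-D3(BJ)/def2-SVP with the class's median added, as in eight of ten or more of these steps. This step's own sum, 8.6 kcal/mol, misses its barrier at ωB97M-V/def2-TZVP by 1.0 kcal/mol: within the allowance; taken as it is, the barrier at B3LYP-D3(BJ)/def2-SVP misses that at ωB97M-V/def2-TZVP by 2.8 kcal/mol; this step is one of the 94 steps counted.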